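What does a reader need to know before any number arrives? The forecaster thought at once of a group transfer through a ring of six atoms, with a saturated carbon as the migrating group. The reactants are `N[CH2:3][CH:7](CO)[OH:9]` and `[NH:8]=[CH2:5]`; the products are `OC[CH:7]=[O:9]` and `N[CH2:3][CH2:5][NH2:8]`. As drawn, C5-C3 forms and N8-H9 forms, while C7-C3 breaks and O9-H9 breaks. In the product C7 carries a double bond to O9, and C5 is singly bonded to N8.

How high should the barrier be? The forecaster reasoned that handing a tetrahedral carbon between two centres would be costly. It reasoned that the carbon would have to be partly bonded to both at once. The forecaster judged the bond from C7 to C3 to be strong and unpolarised, and it expected scant help from the neighbouring groups. The amine on C3 was thought to offer only slight support to the negative character developing there. From this the forecaster concluded that the barrier would be high.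

Where should the transition state stand? The forecaster argued that trading the imine double bond for a carbonyl would leave the products somewhat more stable. It expected that this advantage would not suffice to pull the transition state toward the reactants. The forecaster pictured a central transition state.

How long should the two breaking bonds be there? The forecaster expected the link between C7 and C3 to be clearly stretched. The transfer of H9 to nitrogen was thought to be easy, and the forecaster expected it to run slightly ahead of the heavy atoms. It reasoned that the growing carbonyl on C7 would help to weaken the bond to C3. The bond from O9 to H9 should therefore be appreciably lengthened.

Whose numbers come next, and of what kind?

The RGD1 data set reports no path followed from this saddle point at a DFT level; it assigned the saddle point to this reaction with a trained classifier. The saddle point and the energies are the set's: electronic energies at B3LYP-D3/TZVP in the gas phase, each side as the set optimised it, each molecule on its own. Ours, at B3LYP-D3(BJ)/def2-SVP on the set's geometries, are the bond orders (Wiberg, IAO basis) and the IAO charges.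

What has to be known about the geometry is the set of four distances in the ring. The saddle point shows C5-C3 at 2.49 Å and N8-H9 at 1.06 Å and C7-C3 at 2.19 Å and O9-H9 at 1.62 Å at the transition state. Distances alone do not say what share of each change is done. On the two bonds to hydrogen: O9-H9 stands at 82% of its change in bond order, and N8-H9 stands at 79% of its change in bond order. On the two carbon-carbon bonds: C7-C3 stands at 54% of its change in bond order, and C5-C3 stands at 27% of its change in bond order. The bond orders themselves can be set side by side: the bond order of C7-C3 at the transition state, 0.45, is larger than that of O9-H9, 0.15. For the forming pair, the bond order of C5-C3 at the transition state, 0.26, is smaller than that of N8-H9, 0.73. How does the hydrogen transfer stand against the cutting of the carbon-carbon bond? At the transition state, O9-H9 is further along than C7-C3. And the two carbon-carbon bonds against each other? C7-C3 is further along than C5-C3 at the transition state. For the four bonds as a group, on average the four forming and breaking bonds stand at 60% of their change in bond order at the transition state, and the calculation gives a synchronicity of 0.78 at the transition state.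

What happens at the two bonds that only change in order? The calculation gives C7-O9 with a bond order of 1.48 at the transition state and C5-N8 with a bond order of 1.57. Where does the charge sit on the migrating carbon and its old partner? The calculation puts -0.32 e on C3 and 0.17 e on C7.

Now the energies. How high is the climb? The calculation gives a barrier of 51.4 kcal/mol above the separate reactants. What separates the two sides? The calculation gives a -9.7 kcal/mol reaction energy. And the way back? It comes out as a 61.1 kcal/mol reverse barrier above the separate products.

The verdicts remain, item by item. On the barrier: the blind forecast of 43.0 kcal/mol for the barrier came out 8.4 kcal/mol too low. On the carbon-carbon bond that breaks: the blind forecast of 2.10 Å for C7-C3 at the transition state came out 0.09 Å too short, which counts as a hit. On the oxygen-hydrogen bond: the forecast of 1.20 Å for O9-H9 came out 0.42 Å too short. On the position of the transition state: the blind forecast that the transition state would be central does not hold: the transition state is late. A second calculation, at the more reliable ωB97M-V/def2-TZVP//B3LYP-D3(BJ)/def2-SVP and with each molecule at its lowest located minimum, gives this step a forward barrier of 65.7 kcal/mol and a reaction energy of -4.8 kcal/mol.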